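`O=C1CC[N+:1](=[CH2:9])[N-:3]1.COC[N:8]=[CH2:4]`

Take this pair with me, and keep your pencil out. What stays the same in both reactions? One partner, `O=C1CC[N+:1](=[CH2:9])[N-:3]1`, is a five-membered ring with a carbonyl group. You can see that N1 and N3 are joined inside that ring: N1 carries the formal plus charge and the methylene carbon C9, and N3 carries the formal minus charge. The other partner always has a methylene carbon, C4, double-bonded to N8.

Here is the methoxymethyl member as drawn: `O=C1CC[N+:1](=[CH2:9])[N-:3]1.COC[N:8]=[CH2:4]>>COC[N:8]1[CH2:9][N:1]2CCC(=O)[N:3]2[CH2:4]1`. And here is the cyclopropyl member: `O=C1CC[N+:1](=[CH2:9])[N-:3]1.C1CC1[N:8]=[CH2:4]>>O=C1CC[N:1]2[CH2:9][N:8](C3CC3)[CH2:4][N:3]12`. Read the labels, and you find the same changes in each. Two bonds form, C9-N8 and N3-C4. C9-N1 drops to a single bond, and N8-C4 drops to a single bond as well. The product holds a second five-membered ring, fused onto the first.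

What differs? Only the group on N8: methoxymethyl in one member, cyclopropyl in the other. Where does it sit relative to the reacting atoms? Directly on one of them, for N8 gains a bond in this step and keeps its group. C4 is next door to N8, one atom further from the group. Now you have two open questions. How high is the barrier in each member? And what does each transition state look like, bond by bond?

Barriers come first. Energies are given in electronic energy at ωB97M-V/def2-TZVP//B3LYP-D3(BJ)/def2-SVP in the gas phase, unless something else is named, and a barrier is counted from the separated molecules. Each member's transition state is the exo one; the endo paths are not compared here. Now make the swap on N8. Going from the cyclopropyl member to the methoxymethyl member lowers the barrier in electronic energy above the separated molecules at ωB97M-V/def2-TZVP//B3LYP-D3(BJ)/def2-SVP in the gas phase by 4.0 kcal/mol, from 11.5 kcal/mol to 7.5 kcal/mol.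

Turn to the transition states. By bond order is meant the Wiberg bond order in the IAO basis, at B3LYP-D3(BJ)/def2-SVP. Where on the path does each one stand? The transition state is central in both members. Take C9-N8 to begin with, the bond that ends at the atom carrying the group, and then N3-C4, which closes at the other end of the old double bond. How far has each come, member against member? The two members are about the same in the mean share of their change in bond order that the two forming bonds have made, the share of its change in bond order that C9-N8 has made and the share of its change in bond order that N3-C4 has made, all at the transition state.

What about the two bonds within the methoxymethyl member? At the transition state of the methoxymethyl member, C9-N8 and N3-C4 are about equally far along. How evenly do the bonds change in each member? The synchronicity at the transition state of the methoxymethyl member, 0.96, is larger than that at the transition state of the cyclopropyl member, 0.90.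

Where does the step end? The reaction energy in electronic energy between the separate, relaxed molecules of the two sides at ωB97M-V/def2-TZVP//B3LYP-D3(BJ)/def2-SVP in the gas phase for the cyclopropyl member, -35.8 kcal/mol, is higher than that for the methoxymethyl member, -37.3 kcal/mol.

One check remains for you: hold the barriers you met above beside those from the geometry step. The barrier in electronic energy above the separated molecules at B3LYP-D3(BJ)/def2-SVP in the gas phase for the cyclopropyl member, 9.0 kcal/mol, is higher than that for the methoxymethyl member, 4.6 kcal/mol.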